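`Fc1ccc(C[S@H+:3][SiH2-:5])cc1>>Fc1ccc(C[S:3][SiH3:5])cc1`

`C1CC1C[S@@H+:3][SiH2-:5]>>C1CC1C[S:3][SiH3:5]`

The two reactions shown share their class: either one, taken from left to right as drawn, is a shift of a hydrogen from sulfur to silicon in the Lewis adduct of a silylene with a single thiol molecule, the second half of the insertion into the S-H bond, computed in the gas phase.

The 4-fluorophenyl member and the cyclopropyl member share one working end: a sulfur, S3, bonded to a silicon, Si5, and to a methylene carbon. On the left-hand side of each, S3 carries a formal plus charge and has three bonds, to Si5, to the methylene carbon and to a hydrogen, H3. On that side Si5 carries a formal minus charge and bears two hydrogens. On the right-hand side both formal charges are gone: S3 has two bonds, and Si5 has four, with three hydrogens on it, the former H3 among them. Set against the left-hand side, the right-hand side has one new bond, Si5-H3, and the S3-H3 bond is lost. The one group that differs is bonded to the methylene carbon. In the 4-fluorophenyl member it is a six-membered carbon ring, with fluorine on the ring carbon opposite the methylene. In the cyclopropyl member it is a three-membered carbon ring. On each side of each reaction, the methylene carbon stands between this group and S3, so the group is one carbon removed from S3 and further off from Si5 and H3.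

Structures are not part of the comparison: reactants and products are those optimised at B3LYP-D3(BJ)/def2-SVP for both levels; what is compared throughout is the electronic reaction energy in the gas phase; one definition serves both members: right-hand side less left-hand side, taken between the reactant and the product, each at its lowest located minimum; reaction energies are ranked with their signs, the more negative being the lower, and not ranked at 1.0 kcal/mol or less apart.

Taken at B3LYP-D3(BJ)/def2-SVP, the reaction energy is -43.7 kcal/mol in the 4-fluorophenyl member's case and -42.8 kcal/mol in the cyclopropyl member's, 0.9 kcal/mol from each other: no lower member is named.

At ωB97M-V/def2-TZVP, -45.6 kcal/mol is computed as the reaction energy of the 4-fluorophenyl member, -44.2 kcal/mol as that of the cyclopropyl member; the two differ by 1.4 kcal/mol, with the 4-fluorophenyl member the lower.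

The cyclopropyl member's reaction energy less the 4-fluorophenyl member's equals the energy of an exchange on paper, in which the cyclopropyl member's reaction runs forwards and the 4-fluorophenyl member's backwards.

The step from B3LYP-D3(BJ)/def2-SVP to ωB97M-V/def2-TZVP changes the reaction energy of the 4-fluorophenyl member by -1.9 kcal/mol and that of the cyclopropyl member by -1.4 kcal/mol; the difference reads +0.9 kcal/mol at B3LYP-D3(BJ)/def2-SVP and +1.4 kcal/mol at ωB97M-V/def2-TZVP and so changes by 0.5 kcal/mol.

For 123 counted pairs from 117 reactions of the class, the median sizes are 1.4 kcal/mol for the shift of a reaction energy and 0.4 kcal/mol for the change of a difference; in eight pairs out of ten the change stays at 0.7 kcal/mol or less; for the 60 pairs that can be ranked at B3LYP-D3(BJ)/def2-SVP, the ranking at ωB97M-V/def2-TZVP is the same in 49, reversed in none and too close to call in 11; the pairs counted for the class include this pair.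

If a further pair from the class is to be judged, the difference at ωB97M-V/def2-TZVP can be put equal to the one at B3LYP-D3(BJ)/def2-SVP, a rule that is off by 0.7 kcal/mol or less eight times out of ten; the lower member stays the lower in 49 of 60 pairs that can be ranked; single reaction energies are shifted at least twice as much, 1.4 kcal/mol against 0.4 kcal/mol in the median; agreement between the two settings is counted; the accuracy of either level is a separate matter.

This pair's own difference changes by 0.5 kcal/mol between the two settings, within the rule's 0.7 kcal/mol; at B3LYP-D3(BJ)/def2-SVP no lower member can be named, while at ωB97M-V/def2-TZVP the 4-fluorophenyl member lies lower.

How often such an estimate holds was counted on some computed cases of the class; for further cases it may hold less often.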